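Bonds to make and break, by atom label, starting from the drawn reaction: `C[C:9]#[N+:5][CH2-:8].CS[CH:7]=[CH2:1]>>CS[C@@H:7]1[C:9](C)=[N:5][CH2:8][CH2:1]1`. The step drawn here, read from left to right, is a 1,3-dipolar cycloaddition of a nitrile ylide to an alkene. Two bonds form: C9-C7 and C8-C1. C7-C1 drops to a single bond. No bond breaks outright in this step.

The nitrile ylide, `C[C:9]#[N+:5][CH2-:8]`, is a short chain. C8 is a methylene end with two hydrogens and a formal negative charge. N5 carries a formal positive charge and is bonded singly to C8 and triply to C9. C9 carries a methyl group and no hydrogen. The two formal charges cancel, so the molecule is neutral overall.

The alkene, `CS[CH:7]=[CH2:1]`, has two carbons joined by its double bond. C1 is a terminal methylene with two hydrogens. C7 bears one hydrogen and a sulfur atom, and that sulfur carries a methyl group. The sulfur and both methyl groups take part in no drawn bond change.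

Each partner brings two reacting carbons: C8 and C9 on the ylide, C1 and C7 on the alkene. As drawn, C9 bonds to C7, the alkene carbon with sulfur on it, and C8 bonds to C1, joining the two methylene carbons.

The product, `CS[C@@H:7]1[C:9](C)=[N:5][CH2:8][CH2:1]1`, has a new five-membered ring made of C7, C9, N5, C8 and C1. C7 now bears the sulfur group and one hydrogen, and it is a stereocentre, drawn with one configuration. C9 bears its methyl group and a double bond to nitrogen. C8 and C1 are neighbouring ring methylene groups, and no formal charge remains.

Counted from the separated molecules; in this class two molecules meet at the saddle point; all at B3LYP-D3(BJ)/def2-SVP, geometries and harmonic frequencies too, as ideal gases at 298.15 K and 1 atm each. The Gibbs free energy of activation is the electronic barrier plus the changes in zero-point energy and thermal enthalpy, plus the entropy term, which is minus the temperature times the change in entropy. In electronic energy 4.5 kcal/mol, in free energy 17.4 kcal/mol: this reaction's correction comes to +12.9 kcal/mol. Two molecules become one unit at the saddle point, so free motion turns into vibration: the entropy term alone comes to +12.4 kcal/mol. 104 reactions of the class are counted: their median correction is +13.2 kcal/mol, and four of five run from +12.6 kcal/mol to +13.8 kcal/mol; here it lies inside that range. For a further reaction of the class: its electronic barrier plus 13.2 kcal/mol, margin 0.6 kcal/mol: enough in at least four of five counted reactions. This reaction's own sum, 17.7 kcal/mol, misses the computed 17.4 kcal/mol by 0.3 kcal/mol: inside the margin.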